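`CC(=O)[C:9]#[N+:1][N-:5]C.N#C/[CH:4]=[CH:2]/C#N`

Bonds to account for: C9-C4 and N5-C2, on the step as drawn, `CC(=O)[C:9]#[N+:1][N-:5]C.N#C/[CH:4]=[CH:2]/C#N>>CC(=O)[C:9]1=[N:1][N:5](C)[C@@H:2](C#N)[C@@H:4]1C#N`.

The step drawn here, read from left to right, is a 1,3-dipolar cycloaddition of a nitrile imine to an alkene.

Left side, the nitrile imine `C[N-:5][N+:1]#[C:9]C(C)=O`: a chain running from the acetyl group through C9, triple-bonded to N1, and on to N5, which carries a methyl group. N1 has the formal plus charge and N5 the formal minus. The partner is the alkene `N#C/[CH:4]=[CH:2]/C#N`, with C4 double-bonded to C2; each of those two carbons has one hydrogen and one cyano group, and the two cyano groups are drawn trans across the double bond. On the right stands one neutral molecule, `CC(=O)[C:9]1=[N:1][N:5](C)[C@@H:2](C#N)[C@@H:4]1C#N`, with no formal charges left. C9-C4 forms, joining the nitrile carbon to one alkene carbon, and N5-C2 forms, joining the methyl-bearing nitrogen to the other. A five-membered ring of C9, N1, N5, C2 and C4 closes. No drawn bond is gone outright. C4-C2 drops to a single bond, and C9-N1 goes from triple to double, the one double bond in the ring. C2 and C4 are stereocentres in the product as drawn.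

Only the level of the energy changes: the geometries are those of B3LYP-D3(BJ)/def2-SVP; all energies are electronic energies in the gas phase; by reaction energy is meant the difference between the separate, relaxed molecules of the two sides.

For this step the calculation gives a reaction energy of -51.6 kcal/mol at B3LYP/def2-SVP and of -60.3 kcal/mol at B3LYP-D3(BJ)/def2-SVP: the reaction energy shifts by -8.7 kcal/mol.

Within the class, over 323 counted steps, the median shift is -7.1 kcal/mol and eight of ten fall between -9.2 kcal/mol and -5.6 kcal/mol; this step, one of those counted, lies inside that span.

For a further step in this class, the class's rule gives its reaction energy at B3LYP-D3(BJ)/def2-SVP as the one at B3LYP/def2-SVP less 7.1 kcal/mol, with a margin of 2.1 kcal/mol, that span's farthest reach from its median; the margin is on the shift between the two levels alone, not on how accurate either level is.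

On this step: -51.6 kcal/mol less 7.1 kcal/mol gives -58.7 kcal/mol; the calculation at B3LYP-D3(BJ)/def2-SVP has -60.3 kcal/mol; 1.6 kcal/mol apart, inside the margin.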